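The ring in which the bonds change at the saddle point of `CO[C:4]([O:2][C@H:5](c1ccccc1Cl)[CH:7]=[CH2:1])=[CH2:8]>>CO[C:4](=[O:2])[CH2:8][CH2:1]/[CH:7]=[CH:5]/c1ccccc1Cl` holds six atoms, C1, C7, C5, O2, C4 and C8, and the calculation finds it as a chair. In the reactant, C4 bears a methoxy group, is joined to O2 and holds the methylene end C8 by a double bond. O2 is joined to C5, and C5 bears the chlorophenyl group and the vinyl unit in which C7 is double-bonded to the methylene end C1. Across the drawing, C8-C1 is the new bond and O2-C5 breaks. C4-O2 rises to a double bond and C5-C7 rises to a double bond, while C8-C4 drops to a single bond and C7-C1 drops to a single bond. In the product, C4 belongs to the ester group and is joined to C8, and C1 links C8 to the new double bond between C7 and C5, which bears the chlorophenyl group. The step drawn here, read from left to right, is a Claisen-type [3,3]-sigmatropic rearrangement of an allyl vinyl or allyl aryl ether, sulfide or amine.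

The saddle point and the minima on both sides were optimised at B3LYP-D3(BJ)/def2-SVP in the gas phase, and each further level is a single point on those geometries. How high is the barrier over the reactant, and how far does that number differ from one level to another? What energy separates reactant and product at each level? The setting, unless another is named: electronic energy, B3LYP-D3(BJ)/def2-SVP, the gas phase, with a barrier measured from the reactant at its lowest located minimum.

Four single points stand beside the geometry's own level. First, from B3LYP-D3(BJ)/def2-SVP to B3LYP/6-31G(d)//B3LYP-D3(BJ)/def2-SVP the barrier, counted from the reactant at its lowest located minimum, moves by 0.7 kcal/mol: the two values count as about the same; both barriers are in electronic energy in the gas phase. Next, from B3LYP-D3(BJ)/def2-SVP to M06-2X/def2-TZVP//B3LYP-D3(BJ)/def2-SVP the barrier, counted from the reactant at its lowest located minimum, rises by 6.7 kcal/mol; both barriers are in electronic energy in the gas phase. Then, from B3LYP-D3(BJ)/def2-SVP to ωB97M-V/def2-TZVP//B3LYP-D3(BJ)/def2-SVP the barrier, counted from the reactant at its lowest located minimum, rises by 5.7 kcal/mol; both barriers are in electronic energy in the gas phase. Finally, from B3LYP-D3(BJ)/def2-SVP to ωB97X-D/6-311+G(d,p)//B3LYP-D3(BJ)/def2-SVP the barrier, counted from the reactant at its lowest located minimum, rises by 4.7 kcal/mol; both barriers are in electronic energy in the gas phase.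

The barriers themselves come next. Level after level on the same structures (the saddle point and the minima on both sides, from B3LYP-D3(BJ)/def2-SVP), the barrier in electronic energy above the reactant at its lowest located minimum in the gas phase reads 17.1 kcal/mol at B3LYP-D3(BJ)/def2-SVP, 16.4 kcal/mol at B3LYP/6-31G(d), 23.8 kcal/mol at M06-2X/def2-TZVP, 22.8 kcal/mol at ωB97M-V/def2-TZVP and 21.8 kcal/mol at ωB97X-D/6-311+G(d,p).

Now the energy of the whole step, in the same order of levels. The calculation gives a reaction energy of -39.1 kcal/mol in electronic energy between the reactant and the product, each at its lowest located minimum at B3LYP-D3(BJ)/def2-SVP in the gas phase. Beside it stands a reaction energy of -41.4 kcal/mol in electronic energy between the reactant and the product, each at its lowest located minimum at B3LYP/6-31G(d)//B3LYP-D3(BJ)/def2-SVP in the gas phase. Next comes a reaction energy of -36.1 kcal/mol in electronic energy between the reactant and the product, each at its lowest located minimum at M06-2X/def2-TZVP//B3LYP-D3(BJ)/def2-SVP in the gas phase, and then a reaction energy of -37.9 kcal/mol in electronic energy between the reactant and the product, each at its lowest located minimum at ωB97M-V/def2-TZVP//B3LYP-D3(BJ)/def2-SVP in the gas phase. The fifth value is a reaction energy of -40.8 kcal/mol in electronic energy between the reactant and the product, each at its lowest located minimum at ωB97X-D/6-311+G(d,p)//B3LYP-D3(BJ)/def2-SVP in the gas phase.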